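Let us start with the bonds. In `CO[B:3](OC)[CH2:6][CH:1]=[CH2:4].FC(F)(F)[CH:2]=[O:5]>>CO[B:3](OC)[O:5][C@@H:2](C(F)(F)F)[CH2:4][CH:1]=[CH2:6]` two bonds form, C4-C2 and B3-O5, and one bond, C6-B3, breaks. Around them, C1-C6 rises to a double bond, C4-C1 drops to a single bond, and O5-C2 drops to a single bond as well. You can trace the six reacting atoms round a ring, and in the optimised saddle point that ring of six atoms is a chair. The allyl group leaves boron by one end and takes hold of the aldehyde carbon with the other.

How high is the barrier? And which barrier do you mean when you say that? You need a convention: barriers are counted from the separated molecules; unless something else is named they are given in electronic energy, in the gas phase, at ωB97M-V/def2-TZVP//B3LYP-D3(BJ)/def2-SVP. Under it, the saddle point shows a barrier of 3.0 kcal/mol in electronic energy above the separated molecules at ωB97M-V/def2-TZVP//B3LYP-D3(BJ)/def2-SVP in the gas phase.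

Now walk through the kinds of energy with me. What does zero-point energy do? The answer is a barrier of 4.5 kcal/mol in electronic energy with zero-point energy above the separated molecules at ωB97M-V/def2-TZVP//B3LYP-D3(BJ)/def2-SVP in the gas phase. Next comes a barrier of 3.5 kcal/mol in enthalpy above the separated molecules at ωB97M-V/def2-TZVP//B3LYP-D3(BJ)/def2-SVP in the gas phase.

The free energy of activation is the difference in free energy between the saddle point and the chosen starting point, thermal and entropic terms included. Here the computed value is a barrier of 20.1 kcal/mol in free energy (harmonic, 1 atm) above the separated molecules at ωB97M-V/def2-TZVP//B3LYP-D3(BJ)/def2-SVP in the gas phase. Seen as a step from the bare number, going from electronic energy to free energy (harmonic, 1 atm) at B3LYP-D3(BJ)/def2-SVP in the gas phase raises the barrier, counted from the separated molecules, by 17.1 kcal/mol. What if the low modes are treated after Grimme? Then you get a barrier of 19.5 kcal/mol in free energy (low modes after Grimme, 1 atm) above the separated molecules at ωB97M-V/def2-TZVP//B3LYP-D3(BJ)/def2-SVP in the gas phase.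

Keep the geometries now and change the level. Side by side, the barrier in electronic energy above the separated molecules in the gas phase, always with the saddle point and the minima on both sides as optimised at B3LYP-D3(BJ)/def2-SVP, comes to -2.7 kcal/mol at B3LYP-D3(BJ)/def2-SVP, 5.6 kcal/mol at B3LYP/6-31G(d), 1.2 kcal/mol at M06-2X/6-311+G(d,p), -2.9 kcal/mol at M06-2X/6-31G(d) and 3.0 kcal/mol at ωB97M-V/def2-TZVP. Against the geometry's own level, going from B3LYP-D3(BJ)/def2-SVP to B3LYP/6-31G(d)//B3LYP-D3(BJ)/def2-SVP, in electronic energy in the gas phase, raises the barrier, counted from the separated molecules, by 8.3 kcal/mol. In the same way, going from B3LYP-D3(BJ)/def2-SVP to M06-2X/6-311+G(d,p)//B3LYP-D3(BJ)/def2-SVP, in electronic energy in the gas phase, raises the barrier, counted from the separated molecules, by 4.0 kcal/mol. For the remaining one, going from B3LYP-D3(BJ)/def2-SVP to M06-2X/6-31G(d)//B3LYP-D3(BJ)/def2-SVP, in electronic energy in the gas phase, moves the barrier, counted from the separated molecules, by 0.1 kcal/mol, which counts as about the same.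

One choice is still open, the standard state. With it changed, the same saddle point carries a barrier of 17.6 kcal/mol in free energy (low modes after Grimme, 1 M) above the separated molecules at ωB97M-V/def2-TZVP//B3LYP-D3(BJ)/def2-SVP in the gas phase.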